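Two bonds have to be made in `Br[c:5]1o[cH:7][cH:2][cH:9]1.C=C[CH:4]=[O:3]>>C=C[C@H:4]1[C@@H:7]2O[C@@:5](Br)([CH:9]=[CH:2]2)[O:3]1`: C7-C4 forms between a ring carbon and the carbonyl carbon, and C5-O3 forms between the bromine-bearing ring carbon and the carbonyl oxygen. As drawn, from left to right, this step is a hetero-Diels-Alder reaction of a diene with a heterodienophile. The diene is the furan ring of `Br[c:5]1[cH:9][cH:2][cH:7]o1`, in which the ring oxygen joins C5 to C7; C5 bears bromine, while C7, C2 and C9 each bear one hydrogen. The heterodienophile is the carbon-oxygen double bond of the aldehyde `C=C[CH:4]=[O:3]`, whose carbonyl carbon C4 bears one hydrogen and a vinyl group. No pair of atoms bonded on the left comes apart on the right. With the furan ring drawn with alternating bonds, C7-C2 drops to a single bond, C9-C5 drops to a single bond, and C2-C9 rises to a double bond. C4-O3 drops to a single bond. The product `C=C[C@@H:4]1[O:3][C@:5]2(Br)[CH:9]=[CH:2][C@H:7]1O2` is a bicycle with C5 and C7 as bridgeheads, linked by three bridges: the ring oxygen, the pair C9 and C2, and the pair O3 and C4. C5 carries bromine, the ring oxygen, O3 and C9. C7 carries hydrogen, the ring oxygen, C2 and C4. C4 carries hydrogen, the vinyl group, O3 and C7. The geometries come from B3LYP-D3(BJ)/def2-SVP and stay the same at both levels; by reaction energy is meant the difference between the separate, relaxed molecules of the two sides; electronic energies in the gas phase are used throughout. The reaction energy of this step is 8.1 kcal/mol at B3LYP-D3(BJ)/def2-SVP, 12.2 kcal/mol at B3LYP-D3(BJ)/def2-TZVP; the shift is +4.1 kcal/mol. In this class, with 648 steps counted, shifts run from +4.2 kcal/mol to +7.8 kcal/mol in eight cases of ten, with a median of +6.6 kcal/mol; among those counted, this step lies under that span. For a further step of this class, the estimate of the reaction energy at B3LYP-D3(BJ)/def2-TZVP is the value at B3LYP-D3(BJ)/def2-SVP plus 6.6 kcal/mol; 2.4 kcal/mol is the margin (how far that span reaches from its median); the margin is on the shift between the two levels alone, not on how accurate either level is. Applied to this step, the rule turns 8.1 kcal/mol into 14.7 kcal/mol (plus 6.6 kcal/mol); at B3LYP-D3(BJ)/def2-TZVP the calculation gives 12.2 kcal/mol, 2.5 kcal/mol away, outside the margin. For steps of this kind the more reliable ωB97M-V/def2-TZVP puts the reaction energy about 8 kcal/mol lower than B3LYP-D3(BJ)/def2-TZVP does, which would make it about +4 kcal/mol for this step.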